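Notes to self on the path of `Fc1ccccc1[C:9]#[N+:1][O-:4].C[C:3](C)=[CH2:6]>>C[C:3]1(C)[O:4][N:1]=[C:9](c2ccccc2F)[CH2:6]1`, starting at the reactant end with every bond still as drawn. One partner is `Fc1ccccc1[C:9]#[N+:1][O-:4]`: a fluorophenyl ring carries C9, C9 is triply bonded to N1, and N1 holds O4, with a formal plus on nitrogen and a formal minus on oxygen. The other partner is `C[C:3](C)=[CH2:6]`: C3 carries two methyl groups and is doubly bonded to the methylene carbon C6.

The product `C[C:3]1(C)[O:4][N:1]=[C:9](c2ccccc2F)[CH2:6]1` tells me what has to happen. C9-C6 forms and O4-C3 forms, so a ring closes, made of C3, O4, N1, C9 and C6. Within the first partner, C9-N1 drops to a double bond. Within the alkene, C6-C3 drops to a single bond. The reacting atoms form a ring of five atoms at the transition state. The dimethyl carbon ends up next to oxygen, and the methylene carbon ends up next to the carbon that bears the aryl group.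

Questions to carry along the path. Where do the atoms stand, and what is the energy, near the start of the stretch in which the bonds change? Where in that stretch does the transition state lie, and how high is it? Is there one stage of bond change or more than one? How far along is each new bond when it has made up its halfway mark? What do the two new bonds look like near the product end?

Conventions, so that I can read this later: the charges are IAO charges and the bond orders are of Wiberg's kind, in the IAO basis. For the energies, barriers are counted from the complex of the two partners; unless something else is named they are given in electronic energy, in the gas phase, at B3LYP-D3(BJ)/def2-SVP.

Start with the two gaps that have to close, carbon to carbon and oxygen to carbon. In the calculation, 3% into the stretch of the path in which the bonds change, the electronic energy at B3LYP-D3(BJ)/def2-SVP in the gas phase stands at 10.7 kcal/mol above the complex of the two partners; C9-C6 is 2.55 Å long (bond order 0.06), O4-C3 is 2.65 Å long (0.05).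

Next thing to locate is the top. On this path the transition state comes at 30% of the stretch of the path in which the bonds change, and judged by how far the bond changes have come, the transition state is early. The height of the saddle point comes out as a 15.5 kcal/mol barrier in electronic energy above the complex of the two partners at B3LYP-D3(BJ)/def2-SVP in the gas phase. A single-point energy on the same geometry gives an 18.0 kcal/mol barrier in electronic energy above the complex of the two partners at ωB97M-V/def2-TZVP//B3LYP-D3(BJ)/def2-SVP in the gas phase.

Now the shape of the bond changes beyond the top. Along the path the bonds change in one stage. For the two new bonds taken one by one, C9-C6 reaches half of its change at 43% of the stretch of the path in which the bonds change, and O4-C3 reaches half of its change at 57% of that stretch.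

The remaining thing to look at is the ring close to the product end, again through the same two contacts and the energy that goes with them. There, 96% into the stretch of the path in which the bonds change, the electronic energy at B3LYP-D3(BJ)/def2-SVP in the gas phase stands at 27.5 kcal/mol below the complex of the two partners; C9-C6 is 1.56 Å long (bond order 0.97), O4-C3 is 1.67 Å long (0.78).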